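Note to self on the acyl shift in `CNC(=O)/C(N)=C/O`. What the forecaster could see: the two drawn structures, the list of bonds that change, and the method. What stayed hidden from it: every energy, every distance, every bond order.

Start with the structures, written out with labels as `CN[C:1](=O)/[C:8](=[CH:2]/O)[NH2:9]>>CN[C:1](=O)[CH:2](O)[C-:8]=[NH2+:9]`. C1 is the carbonyl carbon of the methylamide group. In the reactant it sits on C8, and C8 also carries the amino nitrogen N9. C8 is doubly bonded to C2, and C2 carries the hydroxyl group and one hydrogen. In the product `CN[C:1](=O)[CH:2](O)[C-:8]=[NH2+:9]` the amide carbon sits on C2. Two bonds are therefore at stake as drawn: C1-C2 forms and C1-C8 breaks. C8 is left with a formal negative charge, and N9 next to it has a formal positive charge. The three reacting carbons C1, C2 and C8 make a ring of three atoms at the transition state.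

Now the forecast. The forecaster pictured the amide carbon bridging both alkene carbons on its way across. It reasoned that the step takes apart a conjugated system and leaves a divalent carbon behind, so the product should lie high in energy. With no catalyst and no proton shuttle to help, the forecaster expected the barrier to be high as well. From the unfavourable energy balance the forecaster inferred that the transition state should look like the product, that is, late. For the geometry this would mean a forming bond close to a stretched single bond. The breaking bond, it reasoned, should already be clearly elongated and should be the longer of the two. The migrating carbon would then sit closer to its destination than to its origin.

Next, the geometry from the calculation. As reference points, the optimised ends of the path have a C1-C8 distance of 1.49 Å at the reactant end of the path and a C1-C2 distance of 1.55 Å at the product end of the path. At the saddle point, C1-C2 at the transition state, 1.85 Å, is shorter than C1-C8, 1.90 Å. The stationary point has a single imaginary frequency of 503i cm-1, and within that mode C1-C8 makes up 61% of the stretching of the two forming and breaking bonds in the imaginary mode.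

How far has each bond changed there? A word on definitions: the bond orders are of Wiberg's kind, in the IAO basis and the charges are IAO charges, at B3LYP-D3(BJ)/def2-SVP. The calculation gives a bond order of 0.48 for C1-C2 at the transition state and a bond order of 0.44 for C1-C8. The two flanking bonds show a bond order of 1.34 for C8-N9 and a bond order of 1.30 for C8-C2. In terms of progress, on average the two forming and breaking bonds stand at 55% of their change in bond order, and the calculation assigns a synchronicity of 0.96 at the transition state. On the relation between the two bonds, at the transition state, C1-C8 and C1-C2 are about equally far along. As for the profile, the path runs in one stage. The charges are worth noting for C8, the carbon that ends up with the formal negative charge: the calculation gives -0.01 e on C8 at the reactant end of the path and -0.15 e on C8 at the transition state.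

Now the energies, with the convention stated once: what follows is electronic energy at ωB97M-V/def2-TZVP on geometries from B3LYP-D3(BJ)/def2-SVP in the gas phase wherever nothing else is named, with each barrier counted from the minimum at the reactant end of the path. For the balance between the two ends the calculation gives a reaction energy of 34.4 kcal/mol in electronic energy between the minima at the two ends of the path at ωB97M-V/def2-TZVP//B3LYP-D3(BJ)/def2-SVP in the gas phase. For the climb it gives a 58.9 kcal/mol barrier in electronic energy above the minimum at the reactant end of the path at ωB97M-V/def2-TZVP//B3LYP-D3(BJ)/def2-SVP in the gas phase.

Item by item, then. On the barrier: the blind forecast of 48.0 kcal/mol for the barrier in electronic energy above the minimum at the reactant end of the path at ωB97M-V/def2-TZVP//B3LYP-D3(BJ)/def2-SVP in the gas phase came out 10.9 kcal/mol too low. On the forming bond: the blind forecast of 1.88 Å for C1-C2 at the transition state came out 0.03 Å too long, which counts as a hit. On the breaking bond: the forecast of 2.05 Å for C1-C8 came out 0.15 Å too long, which counts as a hit. On the position of the saddle point: the blind forecast that the transition state would be late does not hold: the saddle point is central.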